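In `CC(=O)[N-:5][N+:3](C)=[CH2:7].N#Cc1cccc([C:4]#[CH:2])c1>>CC(=O)[N:5]1[N:3](C)[CH2:7][C:4](c2cccc(C#N)c2)=[CH:2]1` the bonds I have to make are C7-C4 and N5-C2. No bond is lost outright on the drawing. C7-N3 drops to a single bond, and the triple bond C4-C2 drops to a double bond. Reading the structures, C7 is the methylene end of the left-hand reactant, N3 carries the methyl group, N5 carries the acetyl group, C4 carries the aryl ring with the cyano group, and C2 is the alkyne carbon with the hydrogen on it. The two new bonds close a ring of five atoms in the product.

The step drawn here, read from left to right, is a 1,3-dipolar cycloaddition of an azomethine imine to an alkyne.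

Anyone planning this reaction wants a number for the barrier, and a barrier always comes with a level attached. The saddle point and the minima on both sides were optimised at B3LYP-D3(BJ)/def2-SVP; every other level here is a single point on those same structures. How far does the barrier shift from one level to the next? What does the dispersion term do to it? And how much energy lies between the two sides of the drawing at each level? For what comes now, here the level is B3LYP-D3(BJ)/def2-SVP in the gas phase, energies are told in electronic energy and a barrier is measured from the separated molecules, save where something else is named.

Take the shifts one level at a time, ahead of the barriers themselves. For the opening pair of levels, from B3LYP-D3(BJ)/def2-SVP to B3LYP/6-31G(d)//B3LYP-D3(BJ)/def2-SVP the barrier, counted from the separated molecules, rises by 8.2 kcal/mol; both barriers are in electronic energy in the gas phase. As for the dispersion term itself, at B3LYP-D3(BJ)/def2-SVP, in electronic energy, the D3(BJ) dispersion term lowers the barrier, counted from the separated molecules, by 8.2 kcal/mol. With that term kept and the basis set changed, from B3LYP-D3(BJ)/def2-SVP to B3LYP-D3(BJ)/6-31G(d)//B3LYP-D3(BJ)/def2-SVP the barrier, counted from the separated molecules, moves by 0.0 kcal/mol: the two values count as about the same; both barriers are in electronic energy in the gas phase. Two levels remain, and they share a functional while differing in basis set. For the one, from B3LYP-D3(BJ)/def2-SVP to ωB97X-D/6-311+G(d,p)//B3LYP-D3(BJ)/def2-SVP the barrier, counted from the separated molecules, rises by 5.0 kcal/mol; both barriers are in electronic energy in the gas phase. For the other, from B3LYP-D3(BJ)/def2-SVP to ωB97X-D/def2-TZVP//B3LYP-D3(BJ)/def2-SVP the barrier, counted from the separated molecules, rises by 6.1 kcal/mol; both barriers are in electronic energy in the gas phase.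

Now the barriers themselves, with the geometry's own level at the head. Keeping the structures of the saddle point and of the minima on both sides as B3LYP-D3(BJ)/def2-SVP gave them, the barrier in electronic energy above the separated molecules in the gas phase is 7.2 kcal/mol at B3LYP-D3(BJ)/def2-SVP, 15.4 kcal/mol at B3LYP/6-31G(d), 15.4 kcal/mol at B3LYP/def2-SVP, 7.2 kcal/mol at B3LYP-D3(BJ)/6-31G(d), 12.2 kcal/mol at ωB97X-D/6-311+G(d,p) and 13.3 kcal/mol at ωB97X-D/def2-TZVP.

The product end of the drawing has its own set of numbers, taken in the same order of levels. At the geometry's own level the calculation arrives at a -67.0 kcal/mol reaction energy between the separate, relaxed molecules of the two sides, in electronic energy at B3LYP-D3(BJ)/def2-SVP in the gas phase. The next two levels on the way through give a -58.5 kcal/mol reaction energy between the separate, relaxed molecules of the two sides, in electronic energy at B3LYP/6-31G(d)//B3LYP-D3(BJ)/def2-SVP in the gas phase and a -58.8 kcal/mol reaction energy between the separate, relaxed molecules of the two sides, in electronic energy at B3LYP/def2-SVP//B3LYP-D3(BJ)/def2-SVP in the gas phase. Then comes a -66.7 kcal/mol reaction energy between the separate, relaxed molecules of the two sides, in electronic energy at B3LYP-D3(BJ)/6-31G(d)//B3LYP-D3(BJ)/def2-SVP in the gas phase. The pair that closes the series has a -65.9 kcal/mol reaction energy between the separate, relaxed molecules of the two sides, in electronic energy at ωB97X-D/6-311+G(d,p)//B3LYP-D3(BJ)/def2-SVP in the gas phase and a -65.4 kcal/mol reaction energy between the separate, relaxed molecules of the two sides, in electronic energy at ωB97X-D/def2-TZVP//B3LYP-D3(BJ)/def2-SVP in the gas phase.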